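`C[Si](C)(C)O[C:1](=[CH2:6])[CH2:5][O:8][C:9](C)=[S:7]`

A trimethylsilyloxy group sits on C1, the middle carbon of the allyl part, and a methyl group sits on the thiocarbonyl carbon C9, in the reaction `C[Si](C)(C)O[C:1](=[CH2:6])[CH2:5][O:8][C:9](C)=[S:7]>>C[Si](C)(C)O[C:1]([CH2:6][S:7][C:9](C)=[O:8])=[CH2:5]`. The reactant is a silyl enol ether whose allylic carbon C5 carries a thionoacetate group through O8. C5 is a methylene carbon bonded to C1 and O8, and C6 is the methylene end of the enol ether double bond. C9 is joined to O8 by a single bond and to S7 by a double bond. S7, C9, O8, C5, C1 and C6 are the reacting atoms, and at the saddle point they form a ring of six atoms, chair in shape. S7-C6 forms and O8-C5 breaks in the same step. The product is again a silyl enol ether, now with a thioacetate group on S7. In the thioacetate group, C9-O8 rises to a double bond and S7-C9 drops to a single bond, which makes C9 a carbonyl carbon bearing the methyl group and S7. In the allyl part, C5-C1 rises to a double bond and C1-C6 drops to a single bond, which makes C5 the new methylene end.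

34 reactions that we have computed ourselves make up a card (a summary in numbers, counted over reactions of one class) of this reaction's class: each is, as drawn, a [3,3] rearrangement of an O-allylic thiono compound to the S-allylic thiolo compound, drawn as one step; all of them start from an O-allyl thionoacetate with a group on the middle carbon of the allyl part; the card takes, of each reaction, the path that passes through a chair-shaped saddle point. Energies are electronic energies at ωB97M-V/def2-TZVP//B3LYP-D3(BJ)/def2-SVP in the gas phase; a barrier counts from the minimum at the reactant end of the path. With 33.3 kcal/mol as their median, eight of ten of the card's barriers fall between 32.5 kcal/mol and 35.9 kcal/mol. As an estimate for a member left out, the median of the others has a mean absolute error of 1.5 kcal/mol; for 76% of the members it lies within two kcal/mol. Without this reaction in the count the card's median, its estimate, is 33.2 kcal/mol. This reaction's own calculation finds a barrier of 35.3 kcal/mol. That lies inside the span of the card's middle eight tenths. The estimate is 2.1 kcal/mol too low; this miss is larger than the card's mean error, 1.5 kcal/mol. At the saddle point, S7-C6 measures 2.55 Å to 2.63 Å in eight of ten of the card's reactions, 2.59 Å by the card's estimate and 2.64 Å in the calculation; O8-C5 measures 1.88 Å to 1.91 Å in eight of ten of the card's reactions, 1.89 Å by the card's estimate and 1.92 Å in the calculation.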